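`[H]/N=C\[N:6](C)[O:8][CH:5]=C`

A methyl group and the carbon of an imine unit sit on N6, and a vinyl group sits on O8, in the step `[H]/N=C\[N:6](C)[O:8][CH:5]=C>>[H]/N=C\[N+:6](C)([O-:8])[CH:5]=C`. A class here gathers steps in which the same bonds change; in this step a carbon-nitrogen bond forms and a carbon-oxygen bond breaks; its fellow members are steps that start from one molecule, from two public data sets, recomputed here. The sorting looks at the changing bonds and at which of them share an atom, at nothing beyond in the molecule; the members hold up to 10 non-hydrogen atoms. The reactant is an open chain and carries no formal charge. N6 has three single bonds, one of them to O8, and O8 has a second single bond to C5. The imine unit beside N6 is a carbon with one hydrogen, doubly bonded to a nitrogen with a hydrogen of its own. C5 is the inner carbon of the vinyl group: it bears one hydrogen and is doubly bonded to a terminal methylene carbon. In the same step N6-C5 forms and C5-O8 breaks, and these two bonds share C5. The product `[H]/N=C\[N+:6](C)([O-:8])[CH:5]=C` has the vinyl group on N6 through the new N6-C5 bond. N6 now bears a formal positive charge, and O8, bonded to N6 alone, bears a formal negative charge. Measured from the minimum at the reactant end of the path, the two barriers share one level, B3LYP-D3(BJ)/def2-SVP in the gas phase, which also gave geometries and harmonic frequencies; in this class one molecule passes through the saddle point. The zero-point energy is the vibrational energy left at absolute zero; the saddle point's share less the starting point's is added to the electronic barrier. With zero-point energy the barrier of this step reads 60.3 kcal/mol, in electronic energy 62.2 kcal/mol: they differ by the correction, -1.9 kcal/mol. Among 111 steps of this class the correction runs from -2.2 kcal/mol to -1.4 kcal/mol in four cases of five, with -1.9 kcal/mol as its median; the step told here lies inside that range. On a further step of the class take 1.9 kcal/mol off the electronic barrier and keep a margin of 0.5 kcal/mol: that held in at least four of five counted steps. Checked on this step itself: 60.3 kcal/mol from the rule, 60.3 kcal/mol from the calculation, a distance of 0.0 kcal/mol, inside the margin.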